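Which number is the real barrier of this step, when several different ones are quoted for the same saddle point?

Let us begin with the drawing, because every number belongs to these structures: `CC(C)(c1c(F)c(F)c(F)c(F)c1F)[C:9]#[CH:1].Cl[B:4](Cl)[Cl:5]>>CC(C)(c1c(F)c(F)c(F)c(F)c1F)/[C:9](=[CH:1]/[Cl:5])[B:4](Cl)Cl`. On the alkyne, C1 carries a hydrogen. C9 is joined to a carbon that bears two methyl groups and a pentafluorophenyl ring. On the other partner, boron B4 carries three chlorines, and Cl5 is one of them. Reading across the arrow, C9-B4 forms, C1-Cl5 forms and B4-Cl5 breaks, while the triple bond C9-C1 drops to a double bond.

As drawn, from left to right, this step is a haloboration of an alkyne, boron and the halogen adding to one side over four centres.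

Now your question comes into view. How high is the saddle point above the starting point? Which kind of energy are we counting in? And where does the count start?

What follows is electronic energy at ωB97M-V/def2-TZVP on geometries from B3LYP-D3(BJ)/def2-SVP in the gas phase, with each barrier counted from the separated molecules, wherever nothing else is named. In these terms, the calculation assigns this step an 18.4 kcal/mol barrier above the separated molecules, in electronic energy at ωB97M-V/def2-TZVP//B3LYP-D3(BJ)/def2-SVP in the gas phase.

Let us walk through the kinds of energy one at a time. Zero-point energy comes next, and with it the step carries an 18.9 kcal/mol barrier above the separated molecules, in electronic energy with zero-point energy at ωB97M-V/def2-TZVP//B3LYP-D3(BJ)/def2-SVP in the gas phase.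

The enthalpy of activation is the heat taken up at constant pressure in going from the starting molecules to the transition state. For this step, the enthalpy picture has an 18.6 kcal/mol barrier above the separated molecules, in enthalpy at ωB97M-V/def2-TZVP//B3LYP-D3(BJ)/def2-SVP in the gas phase.

Free energy is the next stop, where the calculation arrives at a 31.6 kcal/mol barrier above the separated molecules, in free energy (harmonic, 1 atm) at ωB97M-V/def2-TZVP//B3LYP-D3(BJ)/def2-SVP in the gas phase. The treatment of the low modes is a further choice, and here it brings a 32.6 kcal/mol barrier above the separated molecules, in free energy (low modes after Grimme, 1 atm) at ωB97M-V/def2-TZVP//B3LYP-D3(BJ)/def2-SVP in the gas phase.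

The standard state is the last choice on this road. Taking the harmonic treatment again, the alkyne and its partner now face a 29.7 kcal/mol barrier above the separated molecules, in free energy (harmonic, 1 M) at ωB97M-V/def2-TZVP//B3LYP-D3(BJ)/def2-SVP in the gas phase. With the low modes treated as before, the step stands at a 30.7 kcal/mol barrier above the separated molecules, in free energy (low modes after Grimme, 1 M) at ωB97M-V/def2-TZVP//B3LYP-D3(BJ)/def2-SVP in the gas phase.

So far the count has started from the two molecules apart. What happens when the two partners have already met? Their complex offers a second starting point, and from it the calculation has a 25.1 kcal/mol barrier above the complex of the two partners, in electronic energy at ωB97M-V/def2-TZVP//B3LYP-D3(BJ)/def2-SVP in the gas phase.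

Counted from the complex of the two partners the barrier in electronic energy at B3LYP-D3(BJ)/def2-SVP in the gas phase is 9.6 kcal/mol higher than counted from the separated molecules. Keep basis-set superposition in mind: with a double-zeta basis, partners that sit close use each other's basis functions, so the complex and the saddle point both come out a few kcal/mol too low relative to the separated molecules.

Where does the step lead? The step has a reaction energy that comes to -9.8 kcal/mol between the minima at the two ends of the path, in electronic energy at ωB97M-V/def2-TZVP//B3LYP-D3(BJ)/def2-SVP in the gas phase. It also has a reaction energy that comes to -11.3 kcal/mol between the minima at the two ends of the path, in electronic energy at B3LYP-D3(BJ)/def2-SVP in the gas phase.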